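`COC(=O)C[C:5](C)([CH3:1])[N+:2](C)(C)[O-:3]`

The carbon C5 of `COC(=O)C[C:5](C)([CH3:1])[N+:2](C)(C)[O-:3]` carries a methyl group, the methyl carbon C1 with its hydrogen H1, a methylene link to the methyl ester group, and the nitrogen N2. N2 in turn bears two methyl groups and the oxygen O3, with a formal positive charge on N2 and a formal negative charge on O3. C1 and O3 are thus joined through C5 and N2, and the ester group stands one carbon away from C5. The step as drawn is `COC(=O)C[C:5](C)([CH3:1])[N+:2](C)(C)[O-:3]>>COC(=O)C[C:5](C)=[CH2:1].C[N:2](C)[OH:3]`. Reading the two sides, H1 passes from C1 to O3, so H1-C1 breaks and H1-O3 forms; C5-N2 breaks in the same step, and C1-C5 rises to a double bond. The products are `C=C(C)CC(=O)OC`, which keeps the ester group, and `C[N:2](C)[OH:3]`, which keeps N2 with its two methyl groups and O3. As drawn, from left to right, this step is a Cope elimination. The saddle point and the minima on both sides were optimised at B3LYP-D3(BJ)/def2-SVP in the gas phase; each further level below is a single point on those geometries. How high is the barrier at the level of the geometry, what reaction energy goes with it, and how far do these numbers differ from level to level? Unless something else is named, barriers are counted from the reactant at its lowest located minimum and given in electronic energy, in the gas phase, at B3LYP-D3(BJ)/def2-SVP. The geometry's own level gives an 18.7 kcal/mol barrier at B3LYP-D3(BJ)/def2-SVP in the gas phase, in electronic energy, above the reactant at its lowest located minimum. With it goes a 7.2 kcal/mol reaction energy at B3LYP-D3(BJ)/def2-SVP in the gas phase, in electronic energy, between the separate, relaxed molecules of the two sides. The next level, B3LYP/def2-SVP, is that level with the dispersion term left out. The calculation here has a 16.1 kcal/mol barrier at B3LYP/def2-SVP//B3LYP-D3(BJ)/def2-SVP in the gas phase, in electronic energy, above the reactant at its lowest located minimum and a -4.1 kcal/mol reaction energy at B3LYP/def2-SVP//B3LYP-D3(BJ)/def2-SVP in the gas phase, in electronic energy, between the separate, relaxed molecules of the two sides. At B3LYP-D3(BJ)/def2-SVP, in electronic energy, the D3(BJ) dispersion term raises the barrier, counted from the reactant at its lowest located minimum, by 2.6 kcal/mol. The basis set changes next, to B3LYP-D3(BJ)/def2-TZVP. A single point there yields a 19.3 kcal/mol barrier at B3LYP-D3(BJ)/def2-TZVP//B3LYP-D3(BJ)/def2-SVP in the gas phase, in electronic energy, above the reactant at its lowest located minimum alongside a 1.8 kcal/mol reaction energy at B3LYP-D3(BJ)/def2-TZVP//B3LYP-D3(BJ)/def2-SVP in the gas phase, in electronic energy, between the separate, relaxed molecules of the two sides. Put against the geometry's own level, going from B3LYP-D3(BJ)/def2-SVP to B3LYP-D3(BJ)/def2-TZVP//B3LYP-D3(BJ)/def2-SVP, in electronic energy in the gas phase, moves the barrier, counted from the reactant at its lowest located minimum, by 0.6 kcal/mol: the two values count as about the same. Three further levels share that basis set: PBE0-D3(BJ)/def2-TZVP, ωB97X-D/def2-TZVP and M06-2X/def2-TZVP. Taking them in that order, the calculation has a 21.4 kcal/mol barrier at PBE0-D3(BJ)/def2-TZVP//B3LYP-D3(BJ)/def2-SVP in the gas phase, in electronic energy, above the reactant at its lowest located minimum and a 6.3 kcal/mol reaction energy at PBE0-D3(BJ)/def2-TZVP//B3LYP-D3(BJ)/def2-SVP in the gas phase, in electronic energy, between the separate, relaxed molecules of the two sides. Going from B3LYP-D3(BJ)/def2-SVP to PBE0-D3(BJ)/def2-TZVP//B3LYP-D3(BJ)/def2-SVP, in electronic energy in the gas phase, raises the barrier, counted from the reactant at its lowest located minimum, by 2.7 kcal/mol. The second of the three comes to a 24.7 kcal/mol barrier at ωB97X-D/def2-TZVP//B3LYP-D3(BJ)/def2-SVP in the gas phase, in electronic energy, above the reactant at its lowest located minimum and a 4.5 kcal/mol reaction energy at ωB97X-D/def2-TZVP//B3LYP-D3(BJ)/def2-SVP in the gas phase, in electronic energy, between the separate, relaxed molecules of the two sides. Going from B3LYP-D3(BJ)/def2-SVP to ωB97X-D/def2-TZVP//B3LYP-D3(BJ)/def2-SVP, in electronic energy in the gas phase, raises the barrier, counted from the reactant at its lowest located minimum, by 6.0 kcal/mol. The third stands at a 28.9 kcal/mol barrier at M06-2X/def2-TZVP//B3LYP-D3(BJ)/def2-SVP in the gas phase, in electronic energy, above the reactant at its lowest located minimum and a 6.6 kcal/mol reaction energy at M06-2X/def2-TZVP//B3LYP-D3(BJ)/def2-SVP in the gas phase, in electronic energy, between the separate, relaxed molecules of the two sides. Going from B3LYP-D3(BJ)/def2-SVP to M06-2X/def2-TZVP//B3LYP-D3(BJ)/def2-SVP, in electronic energy in the gas phase, raises the barrier, counted from the reactant at its lowest located minimum, by 10.2 kcal/mol.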